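The bonds to be made and broken can be read from the reaction as drawn: `COC(=O)[C@@:4]12C[C@@H]([N+](=O)[O-])[C@@H:2]([CH:6]=[CH:1]1)[O:7][C:5]2=O>>COC(=O)[C:4]1=[CH:1][CH:6]=[CH:2][C@H]([N+](=O)[O-])C1.O=[C:5]=[O:7]`. As drawn, from left to right, this step is a retro-Diels-Alder loss of carbon dioxide from the bicyclic adduct of a 2-pyrone and an alkene. The two bonds that break are C4-C5 and C2-O7, and no bond forms between atoms that are unlinked in the reactant. The reactant `COC(=O)[C@@:4]12[CH:1]=[CH:6][C@@H:2]([O:7][C:5]1=O)[C@H]([N+](=O)[O-])C2` is a bicycle whose bridgehead carbons, C4 and C2, are joined by three bridges of two atoms each. One bridge is the carbon-carbon double bond between C1 and C6, with C1 on C4 and C6 on C2. The second is the lactone unit, with its carbonyl carbon C5 on C4 and its ring oxygen O7 on C2. The third runs from C4 through a methylene carbon to the carbon bearing the nitro group, which is bonded to C2. C4 is quaternary: beyond C1, C5 and the methylene carbon, it bears the methyl ester group. C2 bears one hydrogen beside its bonds to C6, O7 and the nitro-bearing carbon. Loss of C4-C5 and C2-O7 sets C5 and O7 free as `O=[C:5]=[O:7]`, and O7-C5 rises to a double bond. In the ring that stays, C4-C1 rises to a double bond, C6-C2 rises to a double bond, and C1-C6 drops to a single bond. The product `COC(=O)[C:4]1=[CH:1][CH:6]=[CH:2][C@H]([N+](=O)[O-])C1` is a six-membered carbocycle with a conjugated diene running from C4 to C2, the ester group standing on its C4 end. The geometries come from B3LYP-D3(BJ)/def2-SVP; the barriers, electronic energies in the gas phase, count from the reactant at its lowest located minimum. 29.8 kcal/mol at B3LYP-D3(BJ)/def2-SVP, 37.1 kcal/mol at ωB97M-V/def2-TZVP: this step's barrier moves by +7.3 kcal/mol between the two. The 244 steps of its class computed alike show +6.9 kcal/mol in the median for that change, eight of ten between +6.3 kcal/mol and +7.3 kcal/mol: this step lies at the upper edge of that span. A next step of this class computed alike: its barrier at B3LYP-D3(BJ)/def2-SVP plus the class's median, give or take 0.6 kcal/mol, is what to expect at ωB97M-V/def2-TZVP: it held in eight of ten or more of these steps. This step itself: 29.8 kcal/mol at B3LYP-D3(BJ)/def2-SVP against 37.1 kcal/mol at ωB97M-V/def2-TZVP, 7.3 kcal/mol apart; with the median added 36.7 kcal/mol, 0.4 kcal/mol apart: within the allowance. This step belongs to the 244 steps counted.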